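`C[C:5](C)=[N+:1](C1CC1)[B-:9](F)(F)[CH2:8][CH:3]=[CH2:2]>>C[C:5](C)([CH2:2][CH:3]=[CH2:8])[N:1](C1CC1)[B:9](F)F`

`C[C:5](C)=[N+:1](C(F)F)[B-:9](F)(F)[CH2:8][CH:3]=[CH2:2]>>C[C:5](C)([CH2:2][CH:3]=[CH2:8])[N:1](C(F)F)[B:9](F)F`

One class holds both reactions shown: taken from left to right as drawn, either one is a transfer of the allyl group from boron to the imine carbon within the adduct of an allylborane with an imine, over a ring of six, giving an aminoborane.

The cyclopropyl member and the difluoromethyl member share one skeleton, and the labelled atoms are the same in each. On the left-hand side of each, N1 has a double bond to C5, which bears two methyl groups, and a bond to B9, with a formal plus charge on N1 and a formal minus charge on B9. B9 bears two fluorines and an allyl chain joined through C8, with the double bond of the chain between C2 and C3. The right-hand side of each is a neutral molecule with no formal charges. C2-C5 forms. C8-B9 breaks. C3-C8 rises to a double bond, C2-C3 drops to a single bond, and N1-C5 drops to a single bond. The allyl chain now hangs from C5 through C2, and B9 has three bonds.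

The one group that is changed sits on N1. In the cyclopropyl member it is a ring of three carbons, joined to N1 through one of them. In the difluoromethyl member it is a single carbon bearing two fluorines and a hydrogen. On each side of both reactions the group is bonded directly to N1, an atom whose bonds change.

In the solvent model no structure is relaxed again: reactants and products stand as optimised in the gas phase; the level B3LYP-D3(BJ)/def2-SVP and electronic energy are common to the four reaction energies; both reaction energies are defined alike: the difference between the reactant and the product, each at its lowest located minimum, with the left-hand side subtracted; which member has the lower, that is the more negative, reaction energy is said only for differences above 1.0 kcal/mol.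

For the reaction energy in the gas phase the calculation returns -15.4 kcal/mol for the cyclopropyl member and -20.5 kcal/mol for the difluoromethyl member, so that the difluoromethyl member lies 5.1 kcal/mol lower.

In a conductor-like polarizable continuum model of acetonitrile the cyclopropyl member shows a reaction energy of -8.9 kcal/mol, the difluoromethyl member one of -15.9 kcal/mol: the difluoromethyl member is lower in reaction energy by 7.0 kcal/mol.

On paper, the difluoromethyl member's reaction forwards and the cyclopropyl member's backwards add up to an exchange, whose energy is the difluoromethyl member's reaction energy less the cyclopropyl member's.

Putting the conductor-like model of acetonitrile in place of the gas phase shifts the cyclopropyl member's reaction energy by +6.5 kcal/mol and the difluoromethyl member's by +4.6 kcal/mol; the difference was -5.1 kcal/mol and becomes -7.0 kcal/mol: a change of 1.9 kcal/mol.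

In this class, where 182 pairs of 134 reactions are counted, signs aside, the median is 5.5 kcal/mol for a reaction energy's shift and 0.6 kcal/mol for a difference's change, and 1.2 kcal/mol bounds the change in eight pairs out of ten; a lower member can be named in the gas phase in 102 pairs: in the conductor-like model of acetonitrile the same member is lower in 86, the other in none, and the call is too close in 16; this pair is one of the pairs counted for the class.

Given a further pair from this class, the difference in the conductor-like model of acetonitrile can be put equal to the one in the gas phase, a rule that is off by 1.2 kcal/mol or less eight times out of ten; the lower member stays the lower in 86 of 102 pairs that can be ranked; single reaction energies are shifted at least twice as much, 5.5 kcal/mol against 0.6 kcal/mol in the median; whether the continuum model is right in itself, these counts do not say.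

For this pair the rule is off by 1.9 kcal/mol, a miss outside the 1.2 kcal/mol that covers eight pairs in ten; the ranking is the same both times: the difluoromethyl member lies lower in the gas phase and in the conductor-like model of acetonitrile.

How often such an estimate holds was counted on some computed cases of the class; for further cases it may hold less often.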